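On seeing `CN(C)[C:5]1=[N:4][C:6]1(C)[CH2:9]C` beside `CN(C)[C:5]1([CH2:9]C)[N:4]=[C:6]1C`, the forecaster thought of a shift of the ethyl group from one ring carbon of the three-membered ring to the other. The drawn structures show what must change. C6-C9 breaks and C9-C5 forms. C5-N4 drops to a single bond, and C6-N4 rises to a double bond. The three reacting carbon atoms C5, C6 and C9 form a ring of three atoms at the transition state.

The forecaster pictured a bridged arrangement in which the migrating carbon would sit above the edge between the two ring carbons. The forecaster reasoned that the dimethylamino group would stabilise the reactant by giving its lone pair into the adjacent ring double bond. In the forecaster's view that help would be weak in the product, where the group would stand on a saturated carbon. The product was therefore expected to lie above the reactant. The forecaster inferred that the transition state should then be late, and that the forming bond should be somewhat shorter than the breaking one. The forecaster argued that bridging the ring edge would demand distortion and would interrupt the conjugation of the amino group. The forecaster thought that an alkyl group should migrate poorly because it could not spread out the electron deficiency of the bridged arrangement. A high barrier was expected on both counts.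

The geometry of the saddle point comes next. The calculation gives lengths of 2.38 Å for C9-C5 and 2.47 Å for C6-C9 at the transition state. For what follows, by bond order is meant the Wiberg bond order in the IAO basis, by charge the IAO charge, at B3LYP-D3(BJ)/def2-SVP on the data set's geometries. On how far each of the two bonds has changed: C9-C5 stands at 21% of its change in bond order at the transition state, and C6-C9 stands at 83% of its change in bond order. The calculation also gives, for the two ring bonds to nitrogen, a C6-N4 bond order of 1.26 and a C5-N4 bond order of 1.04. The charges it finds are -0.46 e on C9, 0.20 e on C6 and 0.26 e on C5.

The remaining question is how high the saddle point lies. For the energies, the level is B3LYP-D3/TZVP in the gas phase and the energies are given in electronic energy, unless something else is named; a barrier is counted from the reactant as the data set optimised it on its own. The energies are the RGD1 data set's own, at B3LYP-D3/TZVP; the set assigned the saddle point to this reaction with a trained classifier and reports no path followed from it at a DFT level; bond orders and charges are ours, at B3LYP-D3(BJ)/def2-SVP on the data set's geometries. The calculation gives a barrier in electronic energy at B3LYP-D3/TZVP in the gas phase (above the reactant as the data set optimised it on its own) that comes to 77.6 kcal/mol. Between the two sides it gives a reaction energy of 8.0 kcal/mol in electronic energy at B3LYP-D3/TZVP in the gas phase (between the molecules of the two sides, each as the data set optimised it on its own). For the back reaction it gives a reverse barrier of 69.6 kcal/mol in electronic energy at B3LYP-D3/TZVP in the gas phase (above the product as the data set optimised it on its own).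

The verdicts can now be set down one by one. On the forming bond: the blind forecast of 1.92 Å for C9-C5 at the transition state is 0.46 Å shorter than the calculated value. On the breaking bond: the forecast of 2.05 Å for C6-C9 is 0.42 Å shorter than the calculated value. On the position of the transition state: the blind forecast that the transition state would be late does not hold: the saddle point is central. On the barrier: the blind forecast of 48.0 kcal/mol for the barrier in electronic energy at B3LYP-D3/TZVP in the gas phase (above the reactant as the data set optimised it on its own) lies 29.6 kcal/mol under the calculated value.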